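The question: which bonds change in the step `C=[C:8]1N[C@H:5]([OH:4])[C@:1]1(C)O>>C=[C:8]1N[C@@H:5]1[C:1](C)(O)[OH:4]`, and how high is its barrier among the steps of its class? In the reactant `C=[C:8]1N[C@H:5]([OH:4])[C@:1]1(C)O`, C5 carries one hydrogen and the hydroxyl oxygen O4; its neighbour C1 carries a methyl group and a second hydroxyl group; and C8, bonded to C1, carries an exocyclic methylene group and the ring nitrogen. The product is `C=[C:8]1N[C@@H:5]1[C:1](C)(O)[OH:4]`. The steps classed with this one are steps that start from one molecule, taken from two public data sets and computed anew; they share one pattern of bonds with it: a carbon-carbon bond forms, a carbon-oxygen bond forms, a carbon-carbon bond breaks and a carbon-oxygen bond breaks. In the steps of one class the same bonds change and the same ones share an atom; the members have at most 10 non-hydrogen atoms. The reactant is a four-membered ring of C1, C5, C8 and the nitrogen, in which C1 is joined to C5 and C8, and the nitrogen links C5 to C8. C5 and C8 stand across the ring from each other. C1-C8 breaks and C5-O4 breaks; C5-C8 forms and C1-O4 forms. O4 passes from C5 to C1, and C8 passes from C1 to C5. At the saddle point the reacting atoms C5, C8, C1 and O4 form a ring of four atoms. New in the product is a three-membered ring of C5, C8 and the nitrogen, with C5 bearing a side carbon, C1, which now has the methyl group and two hydroxyl groups, O4 among them. Geometries from B3LYP-D3(BJ)/def2-SVP; on them electronic energies in the gas phase, barriers from the minimum at the reactant end of the path. Between B3LYP/def2-SVP and B3LYP-D3(BJ)/def2-SVP this step's barrier moves by +0.7 kcal/mol: from 95.1 kcal/mol to 95.8 kcal/mol. The 95 steps of its class computed alike show -0.6 kcal/mol in the median for that change, eight of ten between -1.2 kcal/mol and 0.0 kcal/mol: this step lies over the upper end of that span. Take the barrier at B3LYP/def2-SVP of a next step computed alike and add the median of its class; the barrier at B3LYP-D3(BJ)/def2-SVP should lie within 0.6 kcal/mol of that: of the steps counted, eight of ten or more bear that out. This step's own barriers, 95.1 kcal/mol at B3LYP/def2-SVP and 95.8 kcal/mol at B3LYP-D3(BJ)/def2-SVP, differ by 0.7 kcal/mol; the sum with the median, 94.5 kcal/mol, is 1.3 kcal/mol off, outside the allowance; here the barrier at B3LYP/def2-SVP taken as it is lies nearer than the sum. This step belongs to the 95 steps counted.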